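`O=[C:9]1[CH:6]=[C:1](C(F)(F)F)[C@H:4]1c1ccncc1`

Groups first. C1 carries the trifluoromethyl group. C4 carries a pyridine ring, attached through the ring carbon opposite its nitrogen, plus one hydrogen. C6 has just a hydrogen, and C9 is the carbonyl carbon with its oxygen. So the two substituents stand on neighbouring atoms, C1 and C4, and the pyridine ring sits right next to the carbonyl carbon. The reactant with its labels: `O=[C:9]1[CH:6]=[C:1](C(F)(F)F)[C@H:4]1c1ccncc1`.

The molecule is a four-membered carbon ring that holds a ketone and one ring double bond. Going round by labels: C9 is bonded to C6, C6 is double-bonded to C1, C1 is bonded to C4, and C4 closes back onto C9. C4 is the one saturated ring carbon, and it is a stereocentre as drawn.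

The step as drawn: `O=[C:9]1[CH:6]=[C:1](C(F)(F)F)[C@H:4]1c1ccncc1>>O=[C:9]=[CH:6]/[C:1](C(F)(F)F)=[CH:4]\c1ccncc1`. C9-C4 breaks, and the ring opens at that point. In the same step C9-C6 rises to a double bond, C1-C4 rises to a double bond, and C6-C1 drops to a single bond. The list of changes ends there, and nothing in the pyridine ring or the trifluoromethyl group is touched.

The product, `O=[C:9]=[CH:6]/[C:1](=[CH:4]\c1ccncc1)C(F)(F)F`, is an open chain with a ketene group at one end, made up of the oxygen, C9 and C6. The trifluoromethyl group stays on C1, which is now an alkene carbon in the middle of the chain. The pyridine ring stays on C4, which keeps its hydrogen and is now the alkene carbon at the other end of the chain. The stereocentre at C4 is gone, and the double bond at C4 is stereogenic, with one geometry drawn.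

As drawn, this reaction is an electrocyclic ring opening of a cyclobutenone to a vinylketene; a card of that class is counted over 59 such reactions that we have computed ourselves, each with a path that joins its two ends; all of them are computed here along the path that forms the new stereogenic double bond in the (E) form, and have an aryl or hetaryl group as their varied group. A barrier counts from the minimum at the reactant end of the path; all energies are electronic, at ωB97M-V/def2-TZVP//B3LYP-D3(BJ)/def2-SVP in the gas phase. The card's median barrier is 29.2 kcal/mol, and eight of ten of its barriers lie between 24.1 kcal/mol and 37.2 kcal/mol. As an estimate for a member left out, the median of the others has a mean absolute error of 4.5 kcal/mol; for 20% of the members it lies within two kcal/mol. Left out in its turn, this reaction is given 29.2 kcal/mol. Computed for this reaction itself, the barrier is 27.7 kcal/mol. That lies inside the span of the card's middle eight tenths. At 1.5 kcal/mol too high, the estimate's miss is smaller than the card's mean error of 4.5 kcal/mol. At the saddle point, for C9-C4 eight of ten of the card's reactions have 2.11 Å to 2.17 Å, the card estimates 2.13 Å, and the calculation gives 2.14 Å. As judged by how far its bonds have changed, the saddle point is central.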